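The bonds at stake in `C[N+:5](C)([C@@H:2](C(=O)C(F)(F)F)[CH3:4])[O-:6]>>O=C(C(F)(F)F)[CH:2]=[CH2:4].C[N:5](C)[OH:6]` are H4-O6, H4-C4 and C2-N5.

The step drawn here, read from left to right, is a Cope elimination.

What is the starting molecule? `[CH3:4][C@H:2](C(=O)C(F)(F)F)[N+:5](C)(C)[O-:6]` is an amine oxide, neutral overall, with two formal charges: N5 is positive and O6 is negative. N5 carries two methyl groups, O6 and C2. C2 is a stereocentre. Besides N5 it holds one hydrogen, the methyl carbon C4 and a carbonyl carbon, and that carbonyl carbon carries a trifluoromethyl group. H4 is one of the three hydrogens on C4.

How are the reacting atoms linked? They form an open chain as drawn: H4 on C4, C4 on C2, C2 on N5, N5 on O6. H4 and O6 stand at its two ends.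

What changes along that chain? H4-O6 forms, H4-C4 breaks and C2-N5 breaks, and the one molecule becomes two.

What is new in the products? In `[CH2:4]=[CH:2]C(=O)C(F)(F)F`, C4-C2 rises to a double bond, and C4 is now a methylene end. In `C[N:5](C)[OH:6]`, O6 bears the former H4, and N5 and O6 carry no formal charge.

One level throughout, B3LYP-D3(BJ)/def2-SVP, geometries and harmonic frequencies included; 298.15 K, an ideal gas at 1 atm; in this class one molecule passes through the saddle point; each barrier is taken from the reactant at its lowest located minimum. Three terms lead from the electronic barrier to the free energy of activation: zero-point energy, thermal enthalpy, and minus the temperature times the entropy, each as a change. In free energy the barrier of this step reads 6.8 kcal/mol, in electronic energy 12.0 kcal/mol: they differ by the correction, -5.2 kcal/mol. One molecule keeps its translation and nearly all its rotation: the entropy term alone comes to -1.0 kcal/mol. Among 86 steps of this class the correction runs from -5.5 kcal/mol to -3.5 kcal/mol in four cases of five, with -4.5 kcal/mol as its median; the step told here lies inside that range. For a further step of the class: its electronic barrier less 4.5 kcal/mol, margin 1.0 kcal/mol: enough in at least four of five counted steps. What the median correction gives here, 7.5 kcal/mol, misses the computed 6.8 kcal/mol by 0.7 kcal/mol: inside the margin. On the same geometries the more reliable ωB97M-V/def2-TZVP gives this step an electronic barrier of 24.9 kcal/mol.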